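The bonds at issue in `CC(=O)O[C:4]1=[C:3](Cl)[C:1](=O)[C:7](=[O:9])[N:8]1C>>CC(=O)O/[C:4]([C:3](Cl)=[C:1]=O)=[N:8]\C.[C-:7]#[O+:9]` are N8-C7 and C7-C1: both have to break, and no bond between atoms that start apart has to form. The reactant is drawn as a five-membered ring with an acetyloxy group, a chlorine and a methyl group on nitrogen. The acetyloxy group stands on C4, the chlorine on C3 and the methyl group on N8, while C1 and C7 each carry a carbonyl oxygen. Once C7 has left with O9, the ring is open. N8-C4 rises to a double bond and C1-C3 rises to a double bond, while C3-C4 drops to a single bond. C7-O9 is drawn double on the left and triple on the right.

The step drawn here, read from left to right, is a loss of carbon monoxide from a pyrrole-2,3-dione to an imidoylketene.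

The saddle point and the minima on both sides were optimised at B3LYP-D3(BJ)/def2-SVP in the gas phase, and each further level here is a single point on those geometries. How high is the barrier at the level of the geometry? What do the other levels give for this same saddle point, and what do all of them give for the reaction energy?

Throughout, energies are given in electronic energy at B3LYP-D3(BJ)/def2-SVP in the gas phase and a barrier is counted from the reactant at its lowest located minimum, unless something else is named. The step carries a 43.5 kcal/mol barrier above the reactant at its lowest located minimum, in electronic energy at B3LYP-D3(BJ)/def2-SVP in the gas phase. The first single point, which keeps the functional and changes the basis set, gives a 39.0 kcal/mol barrier above the reactant at its lowest located minimum, in electronic energy at B3LYP-D3(BJ)/def2-TZVP//B3LYP-D3(BJ)/def2-SVP in the gas phase. A second single point, with another functional and another basis set, gives a 43.3 kcal/mol barrier above the reactant at its lowest located minimum, in electronic energy at M06-2X/6-31G(d)//B3LYP-D3(BJ)/def2-SVP in the gas phase. The third single point comes out at a 41.3 kcal/mol barrier above the reactant at its lowest located minimum, in electronic energy at ωB97M-V/def2-TZVP//B3LYP-D3(BJ)/def2-SVP in the gas phase.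

Now the two sides of the drawing, the ring on the left and the open chain with carbon monoxide on the right. The optimised structures have a reaction energy of 38.9 kcal/mol between the separate, relaxed molecules of the two sides, in electronic energy at B3LYP-D3(BJ)/def2-SVP in the gas phase. The first single point gives a reaction energy of 30.9 kcal/mol between the separate, relaxed molecules of the two sides, in electronic energy at B3LYP-D3(BJ)/def2-TZVP//B3LYP-D3(BJ)/def2-SVP in the gas phase. The second gives a reaction energy of 34.6 kcal/mol between the separate, relaxed molecules of the two sides, in electronic energy at M06-2X/6-31G(d)//B3LYP-D3(BJ)/def2-SVP in the gas phase. The third gives a reaction energy of 29.3 kcal/mol between the separate, relaxed molecules of the two sides, in electronic energy at ωB97M-V/def2-TZVP//B3LYP-D3(BJ)/def2-SVP in the gas phase.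

What remains is the shift of each barrier against the level of the geometry, taken in the same order of levels. For the first single point, from B3LYP-D3(BJ)/def2-SVP to B3LYP-D3(BJ)/def2-TZVP//B3LYP-D3(BJ)/def2-SVP the barrier, counted from the reactant at its lowest located minimum, falls by 4.5 kcal/mol; both barriers are in electronic energy in the gas phase. For the second, from B3LYP-D3(BJ)/def2-SVP to M06-2X/6-31G(d)//B3LYP-D3(BJ)/def2-SVP the barrier, counted from the reactant at its lowest located minimum, moves by 0.2 kcal/mol: the two values count as about the same; both barriers are in electronic energy in the gas phase. For the third, from B3LYP-D3(BJ)/def2-SVP to ωB97M-V/def2-TZVP//B3LYP-D3(BJ)/def2-SVP the barrier, counted from the reactant at its lowest located minimum, falls by 2.2 kcal/mol; both barriers are in electronic energy in the gas phase.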